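`C[CH:3]=O.C[C:4](C)=[C:7](N)O`

Let us begin with what is on the board. One partner has an aldehyde carbon, C3, which carries a methyl group, a doubly bonded oxygen and the hydrogen H3. The other partner has a double bond between C4 and C7. C4 carries two methyl groups, and C7 carries an amino group and a hydroxyl group. Drawn out in full, with labels on the reacting atoms, we have `C[CH:3]=O.C[C:4](C)=[C:7](N)O>>C[C:3](=O)[C@:7](N)(O)[CH:4](C)C`.

We can do the bookkeeping straight from that drawing. C7-C3 forms, C4-H3 forms, C3-H3 breaks, and C7-C4 drops to a single bond. So H3 leaves C3 for C4 while C3 and C7 become joined, and the oxygen, the amino group and the hydroxyl group all stay on the atoms that carry them. At the transition state the reacting atoms form a ring of four atoms: C3, C7, C4 and H3.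

What would one expect from these structures alone? The forecaster reasoned, mistakenly, that the amino and hydroxyl groups would make C7 strongly nucleophilic, when these donors in fact make the far carbon, C4, the nucleophilic one. On that premise it expected C7 to reach toward C3 as the first event. The forecaster pictured a path in two stages through one saddle, with carbon-carbon bond formation on the way up and the hydrogen shift completed on the way down. The forecaster reasoned that C3-H3 would have to loosen before C4 could receive the hydrogen, so C3-H3 should change before C4-H3. The forecaster judged that the saddle would be central, with C7-C3 partly formed and C3-H3 partly broken. The forecaster expected the ring of four atoms to add to the barrier, and it expected the strong aldehyde carbon-hydrogen bond to add to it as well.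

Now we walk the path from the reactant end toward the product end, and we need two conventions on the board for that walk. Unless something else is named, an energy here is an electronic energy at B3LYP-D3(BJ)/def2-SVP in the gas phase, and a barrier is counted from the complex of the two partners. By bond order is meant the Wiberg bond order in the IAO basis, by charge the IAO charge.

Our first stop is near the start of the stretch in which the bonds change. The three bonds to watch are C4-H3, C7-C3 and C3-H3. At 5% of the stretch of the path in which the bonds change the electronic energy at B3LYP-D3(BJ)/def2-SVP in the gas phase is 17.6 kcal/mol above the complex of the two partners, with C4-H3 at 2.22 Å (bond order 0.00), C7-C3 at 2.24 Å (0.16), C3-H3 at 1.12 Å (0.89).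

Where on this path is the saddle itself? The transition state lies at 59% of the stretch of the path in which the bonds change. At the saddle the calculation gives a barrier of 47.1 kcal/mol in electronic energy above the complex of the two partners at B3LYP-D3(BJ)/def2-SVP in the gas phase. Right beside it stands a barrier of 47.2 kcal/mol in electronic energy above the complex of the two partners at ωB97M-V/def2-TZVP//B3LYP-D3(BJ)/def2-SVP in the gas phase. Taking the height of the saddle, the blind forecast of 39.0 kcal/mol for the barrier in electronic energy above the complex of the two partners at B3LYP-D3(BJ)/def2-SVP in the gas phase came out 8.1 kcal/mol too low. The blind forecast that the transition state would be central holds: judged by how far the bond changes have come, the transition state is central.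

While we stand at the saddle, we can set the carbon-carbon bond beside the two bonds to hydrogen. C7-C3 is further along than C4-H3 at the transition state. At the transition state, C3-H3 is less advanced than C7-C3.

Do the bonds change together or one after the other? Along the path C3-H3 lags behind C7-C3. Along the path C4-H3 lags behind C7-C3. Where along the stretch does each bond reach the middle of its change? We take them one at a time. C7-C3 reaches half of its change at 40% of the stretch of the path in which the bonds change. C3-H3 reaches half of its change at 69% of that stretch. C4-H3 reaches half of its change at 70% of that stretch.

As for the shape of the path, the blind forecast that the path would run in two stages does not hold: along the path the bonds change in one stage. The sequence of the two bonds to H3 gets a sentence of its own. The forecast that C3-H3 would change before C4-H3 along the path stays open: the calculation does not settle it.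

We make one more stop, on the far side of the saddle. We look again at H3 between C3 and C4, and at the bond joining C7 to C3. At 75% of the stretch of the path in which the bonds change the electronic energy at B3LYP-D3(BJ)/def2-SVP in the gas phase is 36.9 kcal/mol above the complex of the two partners, with C4-H3 at 1.33 Å (bond order 0.58), C7-C3 at 1.60 Å (0.84), C3-H3 at 1.43 Å (0.31). The point at 75% of that stretch is not the path's end: its energy stands 55.3 kcal/mol above the minimum at the product end of the path. The calculation gives a -18.4 kcal/mol reaction energy in electronic energy between the minima at the two ends of the path at B3LYP-D3(BJ)/def2-SVP in the gas phase.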